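`CS[c:9]1o[cH:1][cH:4][cH:6]1.C/[CH:5]=[CH:8]/C#N`

Look with me at the ring of atoms in which the bonds change. At the saddle point the reacting atoms close a ring of six: C9, C6, C4 and C1 come from the furan `CS[c:9]1o[cH:1][cH:4][cH:6]1`, C5 and C8 from the nitrile `C/[CH:5]=[CH:8]/C#N`. Which atoms bear what? C9 carries the methylthio group, C5 a methyl group and C8 the cyano group. C9 and C1 are the two carbons next to the ring oxygen.

Now read the product, `CS[C@@:9]12O[C@@H:1]([CH:4]=[CH:6]1)[C@H:8](C#N)[C@H:5]2C`. Two new bonds appear there: C9-C5 forms, and C1-C8 forms. What happens to the bonds drawn double? C9-C6 drops to a single bond, C4-C1 drops to a single bond, and C5-C8 drops to a single bond. C6-C4 rises to a double bond. The oxygen ends as a bridge between C9 and C1. The transition state treated here is the exo one.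

You can draw all this by hand. What you cannot draw is the height of the barrier, and a barrier always belongs to some level of theory. The saddle point and the minima on both sides were optimised at B3LYP-D3(BJ)/def2-SVP; every other level is a single point on those structures. How high is the barrier at the geometry's own level? What do the other two levels give for it, and for the reaction energy?

A word on bookkeeping: what follows is electronic energy at B3LYP-D3(BJ)/def2-SVP in the gas phase wherever nothing else is named, with each barrier counted from the separated molecules. For this cycloaddition the calculation finds a 17.7 kcal/mol barrier in electronic energy above the separated molecules at B3LYP-D3(BJ)/def2-SVP in the gas phase. Beside it stands a reaction energy in electronic energy between the separate, relaxed molecules of the two sides at B3LYP-D3(BJ)/def2-SVP in the gas phase that comes to -7.7 kcal/mol.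

Take the next level. The single points yield a 21.0 kcal/mol barrier in electronic energy above the separated molecules at ωB97M-V/def2-TZVP//B3LYP-D3(BJ)/def2-SVP in the gas phase. How does that stand against the starting value? In electronic energy in the gas phase, the change from B3LYP-D3(BJ)/def2-SVP to ωB97M-V/def2-TZVP//B3LYP-D3(BJ)/def2-SVP raises the barrier, counted from the separated molecules, by 3.3 kcal/mol. For the two sides of the equation you get a reaction energy in electronic energy between the separate, relaxed molecules of the two sides at ωB97M-V/def2-TZVP//B3LYP-D3(BJ)/def2-SVP in the gas phase that comes to -13.1 kcal/mol.

Now the third level. Here the result is a 23.9 kcal/mol barrier in electronic energy above the separated molecules at ωB97X-D/def2-TZVP//B3LYP-D3(BJ)/def2-SVP in the gas phase. With it comes a reaction energy in electronic energy between the separate, relaxed molecules of the two sides at ωB97X-D/def2-TZVP//B3LYP-D3(BJ)/def2-SVP in the gas phase that comes to -9.1 kcal/mol. And the shift of the barrier? In electronic energy in the gas phase, the change from B3LYP-D3(BJ)/def2-SVP to ωB97X-D/def2-TZVP//B3LYP-D3(BJ)/def2-SVP raises the barrier, counted from the separated molecules, by 6.2 kcal/mol.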